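The bonds at stake can be read off `C[CH:4]=[N+:9]=[N-:8].CS[C:2]1=[CH:5]C(=O)C=CC1=O>>CS[C@:2]12C(=O)C=CC(=O)[C@H:5]1[N:8]=[N:9][C@@H:4]2C`: C4-C2 and N8-C5 form. C2-C5 drops to a single bond, and C4-N9 drops to a single bond. The new ring holds five atoms: C2, C4, N9, N8 and C5.

As drawn, from left to right, this step is a 1,3-dipolar cycloaddition of a diazo compound to an alkene.

A careful reader now has to ask what "the barrier" of this step means. Which kind of energy is being quoted? From what zero is it counted? What happens to the number when the method or the surroundings are changed? None of these questions can be answered from the drawing, and a convention has to be fixed before any figure is given: energies are given in electronic energy at ωB97M-V/def2-TZVP//B3LYP-D3(BJ)/def2-SVP in the gas phase and a barrier is counted from the separated molecules, unless something else is named.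

On that footing, the calculation finds an 11.2 kcal/mol barrier at ωB97M-V/def2-TZVP//B3LYP-D3(BJ)/def2-SVP in the gas phase, in electronic energy, above the separated molecules. That figure describes a motionless molecule, and the vibrations are still to be considered. The first correction brings a 12.6 kcal/mol barrier at ωB97M-V/def2-TZVP//B3LYP-D3(BJ)/def2-SVP in the gas phase, in electronic energy with zero-point energy, above the separated molecules.

The enthalpy of activation is the difference in enthalpy between the saddle point and the separated molecules, the heat taken up at constant pressure on reaching the transition state. For this step the computed value is an 11.8 kcal/mol barrier at ωB97M-V/def2-TZVP//B3LYP-D3(BJ)/def2-SVP in the gas phase, in enthalpy, above the separated molecules.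

What remains once free energy is used? The answer comes as a 26.1 kcal/mol barrier at ωB97M-V/def2-TZVP//B3LYP-D3(BJ)/def2-SVP in the gas phase, in free energy (harmonic, 1 atm), above the separated molecules. That number depends on how the low modes are handled, and the alternative treatment yields a 26.5 kcal/mol barrier at ωB97M-V/def2-TZVP//B3LYP-D3(BJ)/def2-SVP in the gas phase, in free energy (low modes after Grimme, 1 atm), above the separated molecules.

The standard state is still open. With harmonic modes the calculation has a 24.2 kcal/mol barrier at ωB97M-V/def2-TZVP//B3LYP-D3(BJ)/def2-SVP in the gas phase, in free energy (harmonic, 1 M), above the separated molecules. With the low-mode treatment it has a 24.6 kcal/mol barrier at ωB97M-V/def2-TZVP//B3LYP-D3(BJ)/def2-SVP in the gas phase, in free energy (low modes after Grimme, 1 M), above the separated molecules.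

The method needs the same scrutiny. One set of structures, the saddle point and the minima on both sides as optimised at B3LYP-D3(BJ)/def2-SVP, gives a barrier in electronic energy above the separated molecules in the gas phase of 8.2 kcal/mol at B3LYP-D3(BJ)/def2-SVP, 6.9 kcal/mol at B3LYP-D3(BJ)/6-31G(d), 9.3 kcal/mol at M06-2X/6-31G(d), 11.0 kcal/mol at ωB97X-D/def2-SVP and 11.2 kcal/mol at ωB97M-V/def2-TZVP.

How does each level stand against the level of the geometry? Going from B3LYP-D3(BJ)/def2-SVP to B3LYP-D3(BJ)/6-31G(d)//B3LYP-D3(BJ)/def2-SVP, in electronic energy in the gas phase, lowers the barrier, counted from the separated molecules, by 1.3 kcal/mol. And the next one? Going from B3LYP-D3(BJ)/def2-SVP to M06-2X/6-31G(d)//B3LYP-D3(BJ)/def2-SVP, in electronic energy in the gas phase, raises the barrier, counted from the separated molecules, by 1.1 kcal/mol. And the third? Going from B3LYP-D3(BJ)/def2-SVP to ωB97X-D/def2-SVP//B3LYP-D3(BJ)/def2-SVP, in electronic energy in the gas phase, raises the barrier, counted from the separated molecules, by 2.8 kcal/mol.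

What of the surroundings? The calculation holds four continuum treatments. Going from the gas phase to a conductor-like polarizable continuum model of acetonitrile at B3LYP-D3(BJ)/def2-SVP, in electronic energy, lowers the barrier, counted from the separated molecules, by 1.2 kcal/mol. With the other model of that solvent, going from the gas phase to the SMD (solvation model based on density) continuum model of acetonitrile at B3LYP-D3(BJ)/def2-SVP, in electronic energy, moves the barrier, counted from the separated molecules, by 0.9 kcal/mol: the two values count as about the same. For the second solvent, going from the gas phase to a conductor-like polarizable continuum model of toluene at B3LYP-D3(BJ)/def2-SVP, in electronic energy, moves the barrier, counted from the separated molecules, by 0.6 kcal/mol: the two values count as about the same. With its other model, going from the gas phase to the SMD (solvation model based on density) continuum model of toluene at B3LYP-D3(BJ)/def2-SVP, in electronic energy, moves the barrier, counted from the separated molecules, by 0.4 kcal/mol: the two values count as about the same.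

Where does the step lead? The calculation reports a -9.9 kcal/mol reaction energy at B3LYP-D3(BJ)/def2-SVP in the gas phase, in electronic energy, between the minima at the two ends of the path. The path ends with a -20.7 kcal/mol reaction energy at ωB97M-V/def2-TZVP//B3LYP-D3(BJ)/def2-SVP in the gas phase, in electronic energy, between the minima at the two ends of the path.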